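Take the step `CC(C)[C@@:7](C)([CH3:4])[O:1][CH:2]=[O:9]>>CC(C)[C:7](C)=[CH2:4].[O:1]=[CH:2][OH:9]` and ask which bonds have to be made and broken: H4-O9 has to form, while H4-C4 and C7-O1 have to break. The step drawn here, read from left to right, is an ester pyrolysis (syn elimination of an acid from a carboxylic or carbonic ester).

What do you have on the left? One molecule, `CC(C)[C:7](C)([CH3:4])[O:1][CH:2]=[O:9]`, a formate ester. Start at the carbonyl end of it. C2 bears one hydrogen and no carbon at all, and it carries two oxygens: O9 by a double bond and O1 by a single bond. O1 links C2 to C7. And what does C7 bear? Four groups: O1, the methyl carbon C4, a second methyl group without a label, and an isopropyl group. C7 is a tertiary carbon with no hydrogen on it. C4 is a methyl carbon, and H4 is one of its three hydrogens.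

Where does H4 have to go? To O9, the carbonyl oxygen at the far end of the ester group. Walk the chain from C4 and you pass C7, O1, C2 and O9. At the saddle point the reacting atoms C4, C7, O1, C2, O9 and H4 form a ring of six atoms.

What comes off on the right? Two molecules, `[CH2:4]=[C:7](C)C(C)C` and `[O:1]=[CH:2][OH:9]`. In the alkene, C4-C7 rises to a double bond, C4 is a methylene end with two hydrogens, and C7 bears the methyl and isopropyl groups. In formic acid, O1-C2 rises to a double bond, C2-O9 drops to a single bond, and O9 bears the former H4.

Barriers from the reactant at its lowest located minimum, in electronic energy, in the gas phase, on geometries optimised at B3LYP-D3(BJ)/def2-SVP. This step's barrier is 45.5 kcal/mol at M06-2X/def2-TZVP and 43.0 kcal/mol at ωB97M-V/def2-TZVP: it moves by -2.5 kcal/mol. Among the 151 steps of its class computed alike the median move is -2.5 kcal/mol; between -2.8 kcal/mol and -1.5 kcal/mol lie eight of ten: this step lies inside that span. Add the class's median to a barrier at M06-2X/def2-TZVP: in eight of ten or more of these steps the sum lay within 1.0 kcal/mol of the barrier at ωB97M-V/def2-TZVP; on a next step of the class allow for as much. For this step too the sum came within the allowance: 43.0 kcal/mol, 0.0 kcal/mol from its barrier at ωB97M-V/def2-TZVP; without the median added the miss is 2.5 kcal/mol; this step is one of the 151 steps counted.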